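When someone tells me the barrier of a step, which number are they actually giving me?

Start with the ring of five atoms in which the bonds change, taken from this reaction: `Cl[C:9]#[N+:3][O-:7].C[C:1](C(F)F)=[O:6]>>C[C@@:1]1(C(F)F)[O:7][N:3]=[C:9](Cl)[O:6]1`. As drawn, from left to right, this step is a 1,3-dipolar cycloaddition of a nitrile oxide to a carbonyl group. Walk round the ring and you meet C9, N3, O7, C1, O6 and then C9 again. The left-hand molecule brings three of these atoms in a row, with chlorine on C9 and formal charges on N3 and O7. The carbonyl group brings the other two, and C1 carries a methyl group and a difluoromethyl group. Two bonds form, C9-O6 and O7-C1. O6-C1 drops to a single bond, and C9-N3, drawn triple on the left, is drawn double on the right.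

Between these two ends lies a saddle point, and its height is what people call the barrier. That word leaves things open. From which starting point is the height counted: the separated molecules, or the complex that they form? And how far does the height move when the structures stay and the energy comes from another level of theory?

Begin by naming a convention: what follows is electronic energy at ωB97M-V/def2-TZVP on geometries from B3LYP-D3(BJ)/def2-SVP in the gas phase, with each barrier counted from the separated molecules, wherever nothing else is named. Under it, the step has an 8.0 kcal/mol barrier in electronic energy above the separated molecules at ωB97M-V/def2-TZVP//B3LYP-D3(BJ)/def2-SVP in the gas phase.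

Now change the starting point. The two partners can sit together in a complex, a minimum of its own at the reactant end of the path. Counted from there, the same saddle point has a 13.7 kcal/mol barrier in electronic energy above the complex of the two partners at ωB97M-V/def2-TZVP//B3LYP-D3(BJ)/def2-SVP in the gas phase. Each figure is a correct answer to its own question.

How far apart do the two zeros lie? Counted from the complex of the two partners the barrier in electronic energy at B3LYP-D3(BJ)/def2-SVP in the gas phase is 6.9 kcal/mol higher than counted from the separated molecules. Keep basis-set superposition in mind: with a double-zeta basis, partners that sit close use each other's basis functions, so the complex and the saddle point both come out a few kcal/mol too low relative to the separated molecules.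

Now return to the separated molecules as the zero and take up the second question. Keeping the structures of the saddle point and of the minima on both sides as B3LYP-D3(BJ)/def2-SVP gave them, the barrier in electronic energy above the separated molecules in the gas phase is 5.7 kcal/mol at B3LYP-D3(BJ)/def2-SVP, 7.4 kcal/mol at M06-2X/6-31G(d), 11.5 kcal/mol at M06-2X/def2-TZVP and 8.0 kcal/mol at ωB97M-V/def2-TZVP. Two of these can also be read as shifts. With B3LYP-D3(BJ)/def2-SVP as the reference, M06-2X/6-31G(d)//B3LYP-D3(BJ)/def2-SVP gives a barrier, counted from the separated molecules, that is 1.7 kcal/mol higher, in electronic energy in the gas phase. Beside that stands a second shift: with B3LYP-D3(BJ)/def2-SVP as the reference, M06-2X/def2-TZVP//B3LYP-D3(BJ)/def2-SVP gives a barrier, counted from the separated molecules, that is 5.8 kcal/mol higher, in electronic energy in the gas phase.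

That leaves the product `C[C@@]1(C(F)F)ON=C(Cl)O1`, a ring of five atoms with no formal charges. The step has a reaction energy of -34.5 kcal/mol in electronic energy between the minima at the two ends of the path at B3LYP-D3(BJ)/def2-SVP in the gas phase. It also has a reaction energy of -43.5 kcal/mol in electronic energy between the minima at the two ends of the path at ωB97M-V/def2-TZVP//B3LYP-D3(BJ)/def2-SVP in the gas phase.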